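Which bonds change in `Fc1ccc(/[N:8]=[CH:6]/[C:9]2=[C:7]([CH3:5])CCC2)cc1>>Fc1ccc([NH:8]/[CH:6]=[C:9]2/CCC[C:7]2=[CH2:5])cc1`, and what barrier does the step carry?

The bond to be made is H5-N8, and the bond to be broken is H5-C5. The step drawn here, read from left to right, is a [1,5] sigmatropic shift of hydrogen from a methyl group, cis to the imine carbon and facing the lone pair of nitrogen, to the nitrogen of a 1-azadiene, giving a dienamine. Start with the reactant. N8 bears a phenyl ring with fluorine para to it, carries no hydrogen, and is double-bonded to C6. C6 carries one hydrogen and is joined by a single bond to C9. C9 and C7 are the two alkene carbons of a five-membered carbocycle, with three methylene groups completing the ring between them. C7 carries the methyl carbon C5, and H5 is one of the three hydrogens on C5. Along the chain N8, C6, C9, C7, C5 the double bonds change places: C5-C7 rises to a double bond, C7-C9 drops to a single bond, C9-C6 rises to a double bond, and C6-N8 drops to a single bond. In the product N8 is an amine nitrogen bearing the former H5, and C5 is a terminal methylene group with two hydrogens. Both alkene double bonds now stand outside the five-membered ring, on the neighbouring ring carbons C7 and C9.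

On geometries from B3LYP-D3(BJ)/def2-SVP throughout: electronic energies in the gas phase, with barriers from the reactant at its lowest located minimum. The barrier of this step: 28.9 kcal/mol at B3LYP-D3(BJ)/def2-SVP; 31.4 kcal/mol at B3LYP-D3(BJ)/def2-TZVP; the move, +2.5 kcal/mol. The moves of 193 steps computed alike in its class have the median +1.8 kcal/mol; eight of ten of those steps lie between +1.5 kcal/mol and +2.7 kcal/mol: this step lies inside that span. Take the barrier at B3LYP-D3(BJ)/def2-SVP of a next step computed alike and add the median of its class; the barrier at B3LYP-D3(BJ)/def2-TZVP should lie within 0.9 kcal/mol of that: eight of ten or more of the steps counted came within the allowance. This step's own barriers, 28.9 kcal/mol at B3LYP-D3(BJ)/def2-SVP and 31.4 kcal/mol at B3LYP-D3(BJ)/def2-TZVP, differ by 2.5 kcal/mol; the sum with the median, 30.7 kcal/mol, is 0.7 kcal/mol off, within the allowance. This step is itself among the 193 steps counted.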